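`CC(C)/[CH:5]=[CH:1]/[CH:3]=[CH:2]/COC[CH:7]=[CH2:4]`

I have to make C2-C7 and C5-C4 in `CC(C)/[CH:5]=[CH:1]/[CH:3]=[CH:2]/COC[CH:7]=[CH2:4]>>CC(C)[C@H:5]1[CH2:4][C@H:7]2COC[C@H:2]2[CH:3]=[CH:1]1`. Those are the two new bonds, and I commit to that pair. Nothing comes apart; the remaining changes stay inside the carbon skeleton. C1-C5 drops to a single bond. C2-C3 drops to a single bond. C7-C4 drops to a single bond. C3-C1 rises to a double bond. The step drawn here, read from left to right, is an intramolecular Diels-Alder reaction.

Now the product. It holds a five-membered ring with the oxygen in it, fused to a six-membered carbon ring. The isopropyl group stays bonded to C5. At the saddle point the ring fusion is cis.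

What does this step cost? What number do I call the barrier? One saddle point can carry several correct answers, so I take them one at a time. I start with the bare electronic energy. What follows is electronic energy at ωB97M-V/def2-TZVP on geometries from B3LYP-D3(BJ)/def2-SVP in the gas phase, with each barrier counted from the reactant at its lowest located minimum, wherever nothing else is named. The saddle point carries a 25.9 kcal/mol barrier at ωB97M-V/def2-TZVP//B3LYP-D3(BJ)/def2-SVP in the gas phase, in electronic energy, above the reactant at its lowest located minimum.

Next I bring in zero-point energy. That step takes me to a 26.9 kcal/mol barrier at ωB97M-V/def2-TZVP//B3LYP-D3(BJ)/def2-SVP in the gas phase, in electronic energy with zero-point energy, above the reactant at its lowest located minimum. Put as a shift, going from electronic energy to electronic energy with zero-point energy at B3LYP-D3(BJ)/def2-SVP in the gas phase moves the barrier, counted from the reactant at its lowest located minimum, by 1.0 kcal/mol: the two values count as about the same.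

Now enthalpy. The computed value is a 25.5 kcal/mol barrier at ωB97M-V/def2-TZVP//B3LYP-D3(BJ)/def2-SVP in the gas phase, in enthalpy, above the reactant at its lowest located minimum. Seen as a shift, going from electronic energy to enthalpy at B3LYP-D3(BJ)/def2-SVP in the gas phase moves the barrier, counted from the reactant at its lowest located minimum, by 0.4 kcal/mol: the two values count as about the same.

Then free energy, with the harmonic treatment of all modes. I land on a 30.2 kcal/mol barrier at ωB97M-V/def2-TZVP//B3LYP-D3(BJ)/def2-SVP in the gas phase, in free energy (harmonic, 1 atm), above the reactant at its lowest located minimum. Going from electronic energy to free energy (harmonic, 1 atm) at B3LYP-D3(BJ)/def2-SVP in the gas phase raises the barrier, counted from the reactant at its lowest located minimum, by 4.3 kcal/mol.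

Now the low modes, treated after Grimme. That treatment yields a 29.0 kcal/mol barrier at ωB97M-V/def2-TZVP//B3LYP-D3(BJ)/def2-SVP in the gas phase, in free energy (low modes after Grimme, 1 atm), above the reactant at its lowest located minimum.

One choice remains, the standard state. A standard state names the reference concentration or pressure to which a free energy refers, and for a dissolved species that reference is a fixed concentration. On the concentration scale, the harmonic treatment yields a 30.2 kcal/mol barrier at ωB97M-V/def2-TZVP//B3LYP-D3(BJ)/def2-SVP in the gas phase, in free energy (harmonic, 1 M), above the reactant at its lowest located minimum. With the low modes after Grimme, the figure is a 29.0 kcal/mol barrier at ωB97M-V/def2-TZVP//B3LYP-D3(BJ)/def2-SVP in the gas phase, in free energy (low modes after Grimme, 1 M), above the reactant at its lowest located minimum.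

Where does the count start? This is one molecule, with two reacting ends and no separate partners. So far every barrier has started from the reactant at its lowest located minimum. The minimum at the reactant end of the path is a starting point of its own. Counted from there, the saddle point stands at a 22.2 kcal/mol barrier at ωB97M-V/def2-TZVP//B3LYP-D3(BJ)/def2-SVP in the gas phase, in electronic energy, above the minimum at the reactant end of the path.

Where does the step lead? It ends at `CC(C)[C@@H]1C=C[C@@H]2COC[C@@H]2C1`. The calculation assigns it a -38.3 kcal/mol reaction energy at B3LYP-D3(BJ)/def2-SVP in the gas phase, in electronic energy, between the minima at the two ends of the path. It also has a -41.6 kcal/mol reaction energy at ωB97M-V/def2-TZVP//B3LYP-D3(BJ)/def2-SVP in the gas phase, in electronic energy, between the minima at the two ends of the path.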